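The sulfide `C[S:8]C` has S8 as its reacting atom, and S8 carries two methyl groups and no other substituent. The peracid `[O:7]=[C:4]([O:3][OH:5])C1CC1` has its reacting atoms in one chain: H5 is bonded to O5, O5 is joined to O3, and O3 is joined to C4, the carbonyl carbon, whose double bond goes to O7. Beyond these two oxygens, C4 carries a cyclopropane ring, a three-membered ring of unlabelled carbon atoms. The reaction as drawn is `C[S:8]C.C1CC1[C:4](=[O:7])[O:3][OH:5]>>C[S:8](C)=[O:5].C1CC1[C:4]([OH:7])=[O:3]`. The step drawn here, read from left to right, is an oxidation of a sulfide or thiophene at sulfur by a peracid. Neither reactant carries a formal charge, and neither product does. The reacting atoms number six: S8 in the sulfide, and H5, O5, O3, C4 and O7 in the peracid. At sulfur, S8-O5 forms, and S8 now bears O5, drawn with a double bond, beside its two methyl groups. O5 is the outer oxygen of the peroxy group, the one that carries the hydrogen. That oxygen gives up both of its old bonds: O5-O3 breaks, and O5-H5 breaks as well, so O5 ends up bonded to sulfur alone. H5 stays within the acid part, where H5-O7 forms, and O7, the carbonyl oxygen of the peracid, is now a hydroxyl oxygen. Around C4 the two oxygens exchange their roles. O3-C4 rises to a double bond, so O3, once a peroxide oxygen, is now the carbonyl oxygen of the acid, and C4-O7 drops to a single bond. The bonds of the cyclopropane ring stand outside the change, and C4 keeps its bond to the ring. In this class two molecules meet at the saddle point; level, geometries and harmonic frequencies: B3LYP-D3(BJ)/def2-SVP; ideal gases, 298.15 K, 1 atm each; barriers count from the separated molecules. The Gibbs free energy of activation is the electronic barrier plus the changes in zero-point energy and thermal enthalpy, plus the entropy term, which is minus the temperature times the change in entropy. The barrier goes from 4.6 kcal/mol in electronic energy to 14.6 kcal/mol in free energy: by +10.0 kcal/mol. By itself the entropy term is +10.1 kcal/mol: two molecules that moved freely are one unit at the saddle point, and that motion is now vibration. 69 reactions of the class are counted: their median correction is +10.5 kcal/mol, and four of five run from +9.8 kcal/mol to +11.9 kcal/mol; here it lies inside that range. A margin of 1.4 kcal/mol around the electronic barrier plus 10.5 kcal/mol took in at least four in five of these reactions: keep it for a further reaction. Here: 4.6 kcal/mol plus 10.5 kcal/mol makes 15.1 kcal/mol, against 14.6 kcal/mol computed: 0.5 kcal/mol apart, inside the margin.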